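Begin with the drawings, before any energy is trusted. The reaction as drawn for the 4-(methylthio)phenyl member is `CSc1ccc([N:2]=[N+:4]=[N-:7])cc1.C/[CH:8]=[CH:9]\C=O>>CSc1ccc([N:2]2[N:4]=[N:7][C@H:9](C=O)[C@@H:8]2C)cc1`. The azide `CSc1ccc([N:2]=[N+:4]=[N-:7])cc1` carries a 4-(methylthio)phenyl group on N2, and the cis enal `C/[CH:8]=[CH:9]\C=O` carries a methyl group on C8 and an aldehyde group on C9. Two bonds form, N2-C8 and N7-C9, and both C8-C9 and N2-N4 drop to single bonds in a ring of five atoms. The second azide, `C[Si](C)(C)[N:2]=[N+:4]=[N-:7]`, meets the same enal and differs in one place: a trimethylsilyl group stands on N2. The change sits directly on an atom that gains a bond, and nothing else in the two drawings differs.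

What should such a swap do to the barrier? The forecaster reasoned that the barrier would hang on the height of the filled azide orbital and on the cost of bending the azide. It expected the trimethylsilyl group to raise that orbital and to leave the azide easy to distort. It expected the aryl ring to conjugate with the azide, and that conjugation should stabilise the reactant and make bending more costly. The forecaster concluded that the trimethylsilyl member would have the lower barrier, and it guessed a figure for the gap.

Energies are given in electronic energy at ωB97M-V/def2-TZVP//B3LYP-D3(BJ)/def2-SVP in the gas phase and a barrier is counted from the separated molecules, unless something else is named. The blind forecast that the trimethylsilyl member would have the lower barrier does not hold: the barrier in electronic energy above the separated molecules at ωB97M-V/def2-TZVP//B3LYP-D3(BJ)/def2-SVP in the gas phase for the trimethylsilyl member, 18.9 kcal/mol, is higher than that for the 4-(methylthio)phenyl member, 16.0 kcal/mol. Concerning the width of the gap, the blind forecast of 2.0 kcal/mol for the gap by which the trimethylsilyl member would lie below the other, both barriers taken in electronic energy above the separated molecules at ωB97M-V/def2-TZVP//B3LYP-D3(BJ)/def2-SVP in the gas phase, came out 4.9 kcal/mol too large. Across the pair, the barrier in electronic energy above the separated molecules at ωB97M-V/def2-TZVP//B3LYP-D3(BJ)/def2-SVP in the gas phase of the 4-(methylthio)phenyl member lies 2.9 kcal/mol below that of the trimethylsilyl member. A sceptic asks for a second energy for each barrier. The barrier in electronic energy above the separated molecules at B3LYP-D3(BJ)/def2-SVP in the gas phase for the trimethylsilyl member, 13.8 kcal/mol, is higher than that for the 4-(methylthio)phenyl member, 10.8 kcal/mol.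

A gap between two barriers leaves open what differs in the structures at the saddle point. What has to be known there is how each forming bond stands, and the place to begin is the atom that carries the changed group. Before any bond is graded, note that bond orders are Wiberg bond orders in the IAO basis, at B3LYP-D3(BJ)/def2-SVP. How far apart do N2 and C8 stand at the two saddle points? N2-C8 at the transition state of the 4-(methylthio)phenyl member, 2.07 Å, is longer than that bond at the transition state of the trimethylsilyl member, 1.98 Å. And what of N7-C9, at the other end of the azide, and of the progress of the two bonds on average? The two members are about the same in the N7-C9 distance and the mean share of their change in bond order that the two forming bonds have made, all at the transition state. Within each member, how do the two forming distances compare? N7-C9 at the transition state of the 4-(methylthio)phenyl member, 2.18 Å, is longer than N2-C8, 2.07 Å. N7-C9 at the transition state of the trimethylsilyl member, 2.21 Å, is longer than N2-C8, 1.98 Å. One number can test how evenly the two bonds are being made. The synchronicity at the transition state of the trimethylsilyl member, 0.85, is smaller than that at the transition state of the 4-(methylthio)phenyl member, 0.93.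

There remains the end of the path, where the ring stands closed. The reaction energy in electronic energy between the separate, relaxed molecules of the two sides at ωB97M-V/def2-TZVP//B3LYP-D3(BJ)/def2-SVP in the gas phase for the trimethylsilyl member, -21.6 kcal/mol, is higher than that for the 4-(methylthio)phenyl member, -27.7 kcal/mol.

Does the N2-C8 distance at the transition state go along with the barrier in this pair?

In this pair the lower barrier in electronic energy above the separated molecules at ωB97M-V/def2-TZVP//B3LYP-D3(BJ)/def2-SVP in the gas phase goes with the longer N2-C8 distance at the transition state.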